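On the alkyne `O=C([C:1]#[C:2]c1ccccc1)C(F)(F)F` the two carbons of the triple bond carry different groups. C1 is joined to a carbonyl carbon, and that carbonyl carbon also bears a trifluoromethyl group, which makes a trifluoroacetyl group on this end of the alkyne. C2 is joined directly to a phenyl ring. The phenyl ring is a plain six-membered ring with no further substituent. Neither alkyne carbon bears a hydrogen. The other reactant, `[F:6][C:3][F:5]`, is a single carbon, C3, bearing two fluorines, F5 and F6, and nothing else. As drawn, the reaction is `[F:6][C:3][F:5].O=C(C(F)(F)F)[C:1]#[C:2]c1ccccc1>>O=C(C(F)(F)F)[C:1]1=[C:2](c2ccccc2)[C@:3]1([F:6])[F:5]`. The step drawn here, read from left to right, is an addition of a singlet carbene to an alkyne (a cyclopropene forms).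

Two bonds form, C3-C1 and C3-C2, and both of them end on the same carbon, C3. The bond C1-C2, a triple bond in the alkyne, is drawn as a double bond in the product. All the atoms of the two reactants appear in the product, and the step has no by-product. The carbonyl oxygen has no part in the bonds that change, and the carbonyl group, the trifluoromethyl group and the phenyl ring are drawn unchanged. New in `O=C([C:1]1=[C:2](c2ccccc2)[C:3]1([F:6])[F:5])C(F)(F)F` is a three-membered ring, a cyclopropene. C1 now bears the trifluoroacetyl group, a double bond to C2 and a new bond to C3. C2 now bears the phenyl ring, the same double bond and its own new bond to C3. C3 now bears four single bonds: to C1, to C2, to F5 and to F6.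

Geometries from B3LYP-D3(BJ)/def2-SVP; on them electronic energies in the gas phase, barriers from the separated molecules. The barrier of this step: 4.5 kcal/mol at B3LYP-D3(BJ)/def2-SVP; 11.2 kcal/mol at ωB97M-V/def2-TZVP; the move, +6.7 kcal/mol. Its class, 46 steps computed alike, has a median of +6.7 kcal/mol for that change, with eight of ten from +5.7 kcal/mol to +7.3 kcal/mol: this step lies inside that span. In eight of ten or more of these steps the class's median, added to the barrier at B3LYP-D3(BJ)/def2-SVP, gave the barrier at ωB97M-V/def2-TZVP to within 1.0 kcal/mol: on a next step of the class computed alike allow for that much. On this step itself 4.5 kcal/mol with the median added gives 11.2 kcal/mol, 0.0 kcal/mol from the 11.2 kcal/mol at ωB97M-V/def2-TZVP: within that allowance; taken as it is, the barrier at B3LYP-D3(BJ)/def2-SVP misses that at ωB97M-V/def2-TZVP by 6.7 kcal/mol; this step is one of the 46 steps counted.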